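`C[C:9](/[CH:3]=[CH:4]/c1cccc(C(F)(F)F)c1)=[N+:8]=[N-:2]`

Before anything else I look at what hangs on the atoms that react. C9 is the diazo carbon: it carries a methyl group and is joined by a double bond to N8, and N8 is joined in turn to the terminal nitrogen N2. N8 carries the formal positive charge and N2 the formal negative charge. The other neighbour of C9 is C3, a vinyl carbon with one hydrogen, and C3 is double-bonded to C4. C4 also holds one hydrogen, and its remaining substituent is an aryl ring with a trifluoromethyl group in the meta position. The reaction as drawn is `C[C:9](/[CH:3]=[CH:4]/c1cccc(C(F)(F)F)c1)=[N+:8]=[N-:2]>>C[C:9]1=[CH:3][C@@H:4](c2cccc(C(F)(F)F)c2)[N:2]=[N:8]1`.

As drawn, from left to right, this step is a 1,5-electrocyclisation of a vinyldiazo compound to a 3H-pyrazole.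

By bond order is meant the Wiberg bond order in the IAO basis.

Now I read the two sides against each other. The product has a five-membered ring. Its atoms run C9, C3, C4, N2 and N8. As drawn, C4-N2 is the one bond that forms. C3-C9 rises to a double bond, and C4-C3 and C9-N8 each drop to a single bond. The methyl group stays on C9 and the aryl ring stays on C4. Both nitrogens stay in the molecule, and the drawing loses no atom. Both formal charges are gone on the product side.

Along the path the bonds change in one stage.

Now for the walk along the path, starting from the diazo side. Unless the sentence names something else, read every energy as electronic energy at B3LYP-D3(BJ)/def2-SVP in the gas phase and every barrier as measured from the minimum at the reactant end of the path. The two atoms to watch are C4 and N2. 3% of the way along the stretch of the path in which the bonds change, the electronic energy at B3LYP-D3(BJ)/def2-SVP in the gas phase lies 16.7 kcal/mol above the minimum at the reactant end of the path; C4-N2 measures 2.62 Å (bond order 0.13).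

Where does the transition state lie? 37% of the stretch of the path in which the bonds change lies before the transition state.

How far has the bond change come at that transition state? Judged by how far the bond change has come at the transition state, 34% (under 40% early, over 60% late), the transition state is early; the per cent of the stretch says where it lies on the way, which is another measure.

How high does the energy stand there? The climb comes out as a barrier of 22.3 kcal/mol in electronic energy above the minimum at the reactant end of the path at B3LYP-D3(BJ)/def2-SVP in the gas phase, with a barrier of 22.6 kcal/mol in electronic energy above the minimum at the reactant end of the path at ωB97M-V/def2-TZVP//B3LYP-D3(BJ)/def2-SVP in the gas phase beside it.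

At which point of the stretch is C4-N2 at the middle of its change? C4-N2 has made half of its change by 50% of the stretch of the path in which the bonds change.

The same two atoms are the ones to read at the close of the stretch. 100% of the way along the stretch of the path in which the bonds change, the electronic energy at B3LYP-D3(BJ)/def2-SVP in the gas phase lies 6.3 kcal/mol above the minimum at the reactant end of the path; C4-N2 measures 1.58 Å (bond order 0.92). From the point at 100% of that stretch the energy has 8.4 kcal/mol yet to fall to the minimum at the product end of the path. The step has a reaction energy of -2.1 kcal/mol in electronic energy between the minima at the two ends of the path at B3LYP-D3(BJ)/def2-SVP in the gas phase. With the geometries unchanged, a better level, ωB97M-V/def2-TZVP, gives this step a reaction energy of -12.6 kcal/mol.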